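`[H]/[N:7]=[C:2](/C=C)[CH:6](O)[CH2:4][NH2:9]`

Two bonds have to break here, N9-H9 and C6-C4, and one new bond, N7-H9, forms. The starting material is `[H]/[N:7]=[C:2](/C=C)[CH:6](O)[CH2:4][NH2:9]`: an imine nitrogen N7 on C2, a hydroxyl-bearing carbon C6 next to it, then the methylene C4 and the amine nitrogen N9 that carries H9. Moving H9 from the amine nitrogen to the imine nitrogen while the chain is cut between C6 and C4 leaves two fragments, `C=C/[C:2]([NH2:7])=[CH:6]\O` and `[NH:9]=[CH2:4]`. In the drawn structures C4-N9 rises to a double bond, C6-C2 rises to a double bond, and C2-N7 drops to a single bond. Everything is drawn as happening in the same step. At the saddle point the reacting atoms N7, C2, C6, C4, N9 and H9 form a ring of six atoms.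

The saddle point and the minima on both sides of it were optimised at B3LYP-D3(BJ)/def2-SVP in the gas phase. The other two levels are single points on those structures. What does a fragmentation like this cost? How much energy does the pair of fragments hold against the starting material? And how does the answer depend on the level that is asked?

A word on conventions: what follows is electronic energy at B3LYP-D3(BJ)/def2-SVP in the gas phase wherever nothing else is named, with each barrier counted from the minimum at the reactant end of the path.

For the cost of reaching the saddle point, keeping the structures of the saddle point and of the minima on both sides as B3LYP-D3(BJ)/def2-SVP gave them, the barrier in electronic energy above the minimum at the reactant end of the path in the gas phase is 39.4 kcal/mol at B3LYP-D3(BJ)/def2-SVP, 46.9 kcal/mol at M06-2X/def2-TZVP and 49.3 kcal/mol at ωB97M-V/def2-TZVP.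

Now the energy of the two fragments against the starting amine. The geometry's own level yields a 15.5 kcal/mol reaction energy in electronic energy between the minima at the two ends of the path at B3LYP-D3(BJ)/def2-SVP in the gas phase. The next level returns an 18.1 kcal/mol reaction energy in electronic energy between the minima at the two ends of the path at M06-2X/def2-TZVP//B3LYP-D3(BJ)/def2-SVP in the gas phase. The third level comes out with a 19.3 kcal/mol reaction energy in electronic energy between the minima at the two ends of the path at ωB97M-V/def2-TZVP//B3LYP-D3(BJ)/def2-SVP in the gas phase.

That leaves the shifts in the barrier against the geometry's own level, in the same order. Going from B3LYP-D3(BJ)/def2-SVP to M06-2X/def2-TZVP//B3LYP-D3(BJ)/def2-SVP, in electronic energy in the gas phase, raises the barrier, counted from the minimum at the reactant end of the path, by 7.5 kcal/mol. Going from B3LYP-D3(BJ)/def2-SVP to ωB97M-V/def2-TZVP//B3LYP-D3(BJ)/def2-SVP, in electronic energy in the gas phase, raises the barrier, counted from the minimum at the reactant end of the path, by 9.8 kcal/mol.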